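`N[C@@H:6](O)[O:4][CH:5]=O`

The bonds to be made and broken, C5-H6, C6-H6 and C5-O4, can be read off the labelled reaction `N[C@@H:6](O)[O:4][CH:5]=O>>N[C:6](O)=[O:4].O=[CH2:5]`. The class of this step gathers steps that start from one molecule, drawn from two public data sets and recomputed alike, in each of which, as here, a carbon-hydrogen bond forms, a carbon-hydrogen bond breaks, a carbon-oxygen bond breaks and a carbon-oxygen single bond becomes a double bond. Membership goes by the changing bonds and by which of them share an atom, not by what else the molecule bears; the largest member has 9 non-hydrogen atoms.

What is the starting molecule? It is a formate ester, `N[C@@H:6](O)[O:4][CH:5]=O`, an open chain with no ring as drawn. C6, a stereocentre, bears an amino group, a hydroxyl group, H6 and O4. O4 links C6 to C5, the formyl carbon, which bears its own hydrogen and a doubly bonded oxygen.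

Where does H6 end up? It passes from one carbon to the other: C6-H6 breaks and C5-H6 forms.

What joins the two halves of the molecule? O4 is the only link between them. C5-O4 breaks, and one molecule becomes two.

Which atoms take part in the saddle point? There, C5, H6, C6 and O4 form a ring of four atoms.

What is new in the products? C6-O4 rises to a double bond. C6 now bears no hydrogen, and the product is carbamic acid, `NC(=O)O`. C5 now bears two hydrogens beside its doubly bonded oxygen, and the product is formaldehyde, `C=O`.

Gas phase, electronic energies, barriers from the minimum at the reactant end of the path; the geometries come from B3LYP-D3(BJ)/def2-SVP.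

This step's barrier is 51.6 kcal/mol at B3LYP-D3(BJ)/def2-SVP and 54.7 kcal/mol at ωB97M-V/def2-TZVP: it moves by +3.1 kcal/mol. Its class, 64 steps computed alike, has a median of +2.5 kcal/mol for that change, with eight of ten from +1.3 kcal/mol to +4.9 kcal/mol: this step lies inside that span. What carries over to a next step computed alike is the barrier at B3LYP-D3(BJ)/def2-SVP plus the class's median, with an allowance of 2.4 kcal/mol, as an estimate of the barrier at ωB97M-V/def2-TZVP: eight of ten or more of the counted steps lay inside. If nothing is added, this step's barrier at B3LYP-D3(BJ)/def2-SVP is 3.1 kcal/mol off the one at ωB97M-V/def2-TZVP; once the median is added the distance is 0.6 kcal/mol (the sum: 54.1 kcal/mol): within the allowance. This step is one of the 64 steps counted.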